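Notes to self on the allyl hydrate step. Start with what is drawn. The reactant `CN(C[CH:6]=[CH2:8])[CH:2]([OH:7])[OH:5]` has a nitrogen that carries a methyl group, an allyl group and the carbon C2. C2 bears one hydrogen and two hydroxyl groups: the oxygen O7 with its own hydrogen, and the oxygen O5 with the hydrogen H5. The alkene sits at the end of the allyl arm. C6 is the inner alkene carbon, one methylene away from nitrogen, and C8 is the terminal methylene end. The product is `CN(C[CH:6]([OH:7])[CH3:8])[CH:2]=[O:5]`: a formyl group on nitrogen and a hydroxyl group on C6, next to a new methyl group.

Bookkeeping of the bonds. C8-H5 forms and C6-O7 forms. O5-H5 breaks and C2-O7 breaks. C2-O5 rises to a double bond, and C6-C8 drops to a single bond. The reacting atoms C2, O7, C6, C8, H5 and O5 close a ring of six atoms at the transition state. So the elements of water go from C2 across to the alkene inside one molecule.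

What would one expect from the structures alone? The forecaster reasoned that the nitrogen lone pair and O5 push electron density toward C2 as O7 leaves. It reasoned that this departure should be the easiest motion, so C2-O7 was expected to change before C6-O7. The forecaster argued that an oxygen and a hydrogen both have to be delivered across an unactivated double bond, so the barrier should lie above that of ordinary proton transfers. The forecaster thought the migration of a heavy atom would keep the transition state in the middle of the path. It expected a single stage with one transition state and no plateau on the way.

Now the calculation. Two conventions to fix at this point: unless something else is named, an energy here is an electronic energy at B3LYP-D3(BJ)/def2-SVP in the gas phase, and a barrier is counted from the minimum at the reactant end of the path, and bond orders are Wiberg bond orders in the IAO basis.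

How high is the top of the path? The path's own level gives a barrier in electronic energy above the minimum at the reactant end of the path at B3LYP-D3(BJ)/def2-SVP in the gas phase that comes to 52.1 kcal/mol. A single point on the same geometry gives a barrier in electronic energy above the minimum at the reactant end of the path at ωB97M-V/def2-TZVP//B3LYP-D3(BJ)/def2-SVP in the gas phase that comes to 56.9 kcal/mol. Against these, the blind forecast of 40.0 kcal/mol for the barrier in electronic energy above the minimum at the reactant end of the path at B3LYP-D3(BJ)/def2-SVP in the gas phase came out 12.1 kcal/mol too low.

Where on the path does the top sit? In the calculation the transition state lies at 29% of the stretch of the path in which the bonds change. Regarding its position, the blind forecast that the transition state would be central holds: judged by how far the bond changes have come, the transition state is central.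

Next, a point past the top, where the thing to check is where H5 stands between O5 and C8 and where O7 stands between C2 and C6: at 49% of the stretch of the path in which the bonds change the electronic energy at B3LYP-D3(BJ)/def2-SVP in the gas phase is 37.3 kcal/mol above the minimum at the reactant end of the path, with C8-H5 at 1.09 Å (bond order 0.84), C6-O7 at 1.76 Å (0.74), O5-H5 at 1.73 Å (0.07), C2-O7 at 1.74 Å (0.42).

Two markers for the carbon-oxygen pair belong beside that point: C6-O7 is half changed at 33% of the stretch of the path in which the bonds change, and C2-O7 is half changed at 45% of that stretch. On the sequence of these two bonds: the blind forecast that C2-O7 would change before C6-O7 along the path has the numbers leaning against it: they put C6-O7 ahead, though not by enough on every measure for a firm call.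

Is there any resting place along the way? The forecast that the path would run in one stage holds: the path runs in one stage.

What remains to look at is the product end, with the distance from O7 back to C2 and the energy relative to the start: at 99% of the stretch of the path in which the bonds change the electronic energy at B3LYP-D3(BJ)/def2-SVP in the gas phase is 0.2 kcal/mol below the minimum at the reactant end of the path, with C8-H5 at 1.09 Å (bond order 0.93), C6-O7 at 1.44 Å (0.94), O5-H5 at 2.02 Å (0.03), C2-O7 at 2.25 Å (0.08).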